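`O[CH:9]=[O:5].N[C:7](N)=[N:8]O`

Which of the bonds N8-C9, C7-O5, C9-O5 and C7-N8 are made and which are broken in `O[CH:9]=[O:5].N[C:7](N)=[N:8]O>>N[C:7]1(N)[O:5][CH:9](O)[N:8]1O`, and what barrier does that step have?

The bonds that change in this step: a carbon-nitrogen bond forms, a carbon-oxygen bond forms, a carbon-nitrogen double bond becomes a single bond and a carbon-oxygen double bond becomes a single bond; the members of its class, steps that start from two molecules, drawn from a public data set and recomputed here, share this pattern. The sorting looks at the changing bonds and at which of them share an atom, at nothing beyond in the molecules; the members hold up to 9 non-hydrogen atoms.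

Let us take it slowly, with the drawing in front of us. One molecule, `[O:5]=[CH:9]O`, is formic acid. Its carbon C9 carries a hydrogen and a hydroxyl group and is double-bonded to O5. The other, `N[C:7](N)=[N:8]O`, is a hydroxyguanidine. Its carbon C7 carries two amino groups and is double-bonded to N8, and N8 carries a hydroxyl group. Each molecule brings one double bond to the step, with a carbon at one end and a heteroatom at the other. The molecules join crosswise across these double bonds. N8 of the hydroxyguanidine bonds to C9 of the acid, so N8-C9 forms, and O5 of the acid bonds to C7, so C7-O5 forms. C9-O5 drops to a single bond, and C7-N8 drops to a single bond. The product, `N[C:7]1(N)[O:5][CH:9](O)[N:8]1O`, has a new four-membered ring of C7, O5, C9 and N8. In it C7 bears two amino groups, C9 bears a hydrogen and a hydroxyl group, and N8 bears a hydroxyl group.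

Geometries from B3LYP-D3(BJ)/def2-SVP; on them electronic energies in the gas phase, barriers from the separated molecules. This step's barrier reads 33.2 kcal/mol at B3LYP/def2-SVP and 28.2 kcal/mol at B3LYP-D3(BJ)/def2-SVP, a move by -5.0 kcal/mol. Of its class 88 steps are computed alike: for them that move has a median of -4.7 kcal/mol, and eight of ten lie between -5.9 kcal/mol and -3.9 kcal/mol: this step lies inside that span. Take the barrier at B3LYP/def2-SVP of a next step computed alike and add the median of its class; the barrier at B3LYP-D3(BJ)/def2-SVP should lie within 1.2 kcal/mol of that: the sum lay that near in eight of ten or more of the steps counted. This step's own barriers, 33.2 kcal/mol at B3LYP/def2-SVP and 28.2 kcal/mol at B3LYP-D3(BJ)/def2-SVP, differ by 5.0 kcal/mol; the class's median added gives a sum of 28.5 kcal/mol, 0.3 kcal/mol away: within the allowance. This step is itself among the 88 steps counted.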